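Start with what the drawings fix. The methoxy member runs as `CO/[CH:3]=[CH:9]/[CH:6]=[CH:7]/C.FC(F)C[CH:2]=[O:8]>>CO[C@H:3]1[CH:9]=[CH:6][C@@H:7](C)[C@@H:2](CC(F)F)[O:8]1`. The formyl member has the diene `C/[CH:7]=[CH:6]/[CH:9]=[CH:3]/C=O` and the same aldehyde, `[O:8]=[CH:2]CC(F)F`. In both, C7 carries a methyl group, and C7-C2 and C3-O8 are the two bonds that form; C2-O8, C3-C9 and C6-C7 drop to single bonds and C6-C9 rises to a double bond. The one thing that differs is the group on C3, methoxy in one member and formyl in the other. That group sits directly on a reacting atom: C3 is itself an atom that gains a bond.

What has to be known, then? How high is the barrier in each member? Does a change on C3 touch only the bond at C3, or also C7-C2 at the other end of the diene? What does the transition state of each member look like?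

A sceptic asks for the terms of any energy before the energy itself. The setting, unless another is named: electronic energy, ωB97M-V/def2-TZVP//B3LYP-D3(BJ)/def2-SVP, the gas phase, with a barrier measured from the separated molecules. For the two members, from the methoxy member to the formyl member the barrier in electronic energy above the separated molecules at ωB97M-V/def2-TZVP//B3LYP-D3(BJ)/def2-SVP in the gas phase goes up by 11.6 kcal/mol, from 17.3 kcal/mol to 28.9 kcal/mol.

A barrier alone leaves the transition states unread. Before going there, one more definition is needed. Bond orders are Wiberg bond orders in the IAO basis and charges are IAO charges, at B3LYP-D3(BJ)/def2-SVP.

The group stands on C3, and the new bond from that atom is C3-O8. Is C3-O8 the bond that has come further, in either member? At the transition state of the methoxy member, C7-C2 is further along than C3-O8, and at the transition state of the formyl member, C7-C2 is further along than C3-O8. How evenly do the two bonds change? The synchronicity at the transition state of the methoxy member, 0.66, is smaller than that at the transition state of the formyl member, 0.80. What share of the change has been made? The mean share of their change in bond order that the two forming bonds have made at the transition state of the methoxy member, 38%, is smaller than that at the transition state of the formyl member, 44%. Where on the path does each transition state stand? The transition state of the methoxy member is early, and the transition state of the formyl member is central.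

Where does each step end, once the ring is closed? The reaction energy in electronic energy between the separate, relaxed molecules of the two sides at ωB97M-V/def2-TZVP//B3LYP-D3(BJ)/def2-SVP in the gas phase for the methoxy member, -30.7 kcal/mol, is lower than that for the formyl member, -23.5 kcal/mol. One more check on the barriers: does the comparison hang on the method? For the level used for the geometries, the barrier in electronic energy above the separated molecules at B3LYP-D3(BJ)/def2-SVP in the gas phase for the formyl member, 23.0 kcal/mol, is higher than that for the methoxy member, 11.7 kcal/mol.

Charges remain. What sits on C3, the atom with the group? The charge on C3 at the transition state of the formyl member, -0.05 e, is more negative than that at the transition state of the methoxy member, 0.20 e. And at C7, at the other end of the diene? The charge on C7 at the transition state of the formyl member, -0.11 e, is more positive than that at the transition state of the methoxy member, -0.15 e. At C2, the carbon that bonds to C7, the charge on C2 at the transition state of the methoxy member, 0.17 e, and that at the transition state of the formyl member, 0.15 e, are about the same. That leaves O8, the atom bonding to C3. The charge on O8 at the transition state of the formyl member, -0.47 e, is more positive than that at the transition state of the methoxy member, -0.53 e.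

Does the barrier go along with the charge on O8 at the transition state?

In this pair the lower barrier in electronic energy above the separated molecules at ωB97M-V/def2-TZVP//B3LYP-D3(BJ)/def2-SVP in the gas phase goes with the more negative charge on O8 at the transition state.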